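Start at the reactant end of the path, before any bond has started to change: one open-chain molecule, `C/N=C(/N=[N+]=[N-])c1ccc(-c2ccccc2)cc1`, and at the other end of the step one ring compound, `Cn1nnnc1-c1ccc(-c2ccccc2)cc1`. With labels, the whole step is `C/[N:8]=[C:1](\c1ccc(-c2ccccc2)cc1)[N:5]=[N+:4]=[N-:3]>>C[n:8]1[c:1](-c2ccc(-c3ccccc3)cc2)[n:5][n:4][n:3]1`. The step drawn here, read from left to right, is an azide-tetrazole ring closure.

Note to self: nothing enters and nothing leaves, so reactant and product are isomers, and no hydrogen moves anywhere. Read the reactant atom by atom. C1 is the carbon that holds everything together. It has a double bond to N8, a single bond to N5, and a single bond to a benzene ring that carries a second phenyl ring at its para position. N8 has C1 on one side and a methyl group on the other. As drawn, that methyl group stands trans to the azide group across N8-C1 and cis to the biphenyl group. The azide group is the chain N5, N4, N3. N5 is bonded to C1, N4 is the middle atom with a formal plus charge, and N3 is the terminal atom with a formal minus charge. Counted along the chain, N8, C1, N5, N4 and N3 make a row of five atoms, with N8 and N3 at its two ends.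

Now the change. N8-N3 forms, and it is the one new bond of the step. No bond breaks. The row closes on itself.

The product has a new ring of five atoms, four nitrogens and one carbon. Written with localised double bonds, the ring shows the other changes: C1-N5 rises to a double bond, and N8-C1 and N5-N4 each drop to a single bond. The formal charges of the azide group are gone, and the product is drawn with none on any atom.

At the reacting atoms, the substituents are few. The methyl group sits directly on N8, which now has three neighbours: the methyl carbon, C1 and N3. The biphenyl group sits directly on C1, whose other neighbours are N8 and N5. N3, N4 and N5 carry no substituent at all, at either end of the step.

Energies are electronic, at B3LYP-D3(BJ)/def2-SVP in the gas phase, counted from the minimum at the reactant end of the path; how far a bond has come means the share made of its change in Wiberg bond order between the path's two ends. The barrier comes to 13.0 kcal/mol, the reaction energy to -18.2 kcal/mol. The saddle point has N8-N3 at 2.20 Å (bond order 0.32). At the saddle point the forming bond has come 23% of its way; its class, 382 steps computed alike, has a median of 36%, with eight of ten from 23% to 39%: this step lies at the lower edge of that span, within a point of its end. Halved at the median of their reaction energies, +0.9 kcal/mol, these steps show a median of 25% at the saddle points of the half with the lower reaction energies and of 38% in the other half: in this class the bonds have come less far at the saddle points of the steps with the lower reaction energies; this step is of the half with the lower reaction energies. Its class beside two others computed alike, in the order of their median reaction energies; each gives that median and the median of how far the bonds have come at the saddle points: a diimide reduction of an alkene, 222 steps: -71.4 kcal/mol, 21%; a transfer of two hydrogens from formic acid to a carbonyl group, drawn as one step, 66 steps: -17.7 kcal/mol, 42%; this step's class, 382 steps: +0.9 kcal/mol, 36%. A next step of this step's class has 13 points to allow for around the class's median: eight of ten or more of its steps keep within that; less far the lower that next step's reaction energy. At the more reliable ωB97M-V/def2-TZVP the median reaction energy for this step's class would be about -5 kcal/mol in place of +0.9 kcal/mol, so over half of the steps counted for it are downhill, not uphill.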